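`O=c1o[cH:3][cH:1][cH:2][cH:6]1.C/[CH:9]=[CH:8]\Cl>>C[C@H:9]1[C@@H:3]2OC(=O)[C@@H:6]([CH:2]=[CH:1]2)[C@H:8]1Cl`

`O=c1o[cH:3][cH:1][cH:2][cH:6]1.CC/[CH:8]=[CH:9]\C>>CC[C@@H:8]1[C@H:6]2C(=O)O[C@H:3]([CH:1]=[CH:2]2)[C@@H:9]1C`

The pair shown is made of two reactions of a single class: from left to right as drawn, a Diels-Alder reaction of a 2-pyrone with an alkene each time.

Only change between the two: the group on C8, chlorine in the chloro member, ethyl in the ethyl member. Left-hand side of each member: the pyrone `O=c1cccco1` plus an open-chain alkene whose double bond is C8-C9, with a methyl group on C9 and the varied group on C8. Right-hand side of each member: one molecule, a bridged bicycle, with a six-membered carbon ring and an ester bridge across it.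

Bond changes, told once for both members: C6-C8 forms and C3-C9 forms. C6 is the pyrone ring carbon next to the carbonyl carbon; C3 is the ring carbon next to the ring oxygen. C8-C9 drops to a single bond, C1-C3 and C6-C2 each drop to a single bond, and C2-C1 rises to a double bond. No bond breaks outright.

Where the group stands: on C8, an atom whose bonds change, on both sides. On the left, C8 is an alkene carbon; on the right, it is a ring carbon holding the new C6-C8 bond. Chlorine is bonded to C8 directly, the ethyl group through its methylene carbon.

Structures are not part of the comparison: reactants and products are those optimised at B3LYP-D3(BJ)/def2-SVP for both levels; a difference of 1.0 kcal/mol or less is too close to call; above that, the lower reaction energy is the more negative or less positive one; only the level changes; the reaction energies stay electronic and in the gas phase; right-hand side less left-hand side, taken between the separate, relaxed molecules of the two sides: that is either member's reaction energy.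

At M06-2X/def2-TZVP, -25.0 kcal/mol is computed as the reaction energy of the chloro member, -26.1 kcal/mol as that of the ethyl member: the ethyl member is lower in reaction energy by 1.1 kcal/mol.

The chloro member has a reaction energy of -28.8 kcal/mol at ωB97M-V/def2-TZVP, the ethyl member one of -29.6 kcal/mol; the two differ by 0.8 kcal/mol: too close to call.

The difference, the ethyl member's reaction energy less the chloro member's, is what a formal exchange would cost or give: the ethyl member's reaction forwards together with the chloro member's backwards.

The step from M06-2X/def2-TZVP to ωB97M-V/def2-TZVP changes the reaction energy of the chloro member by -3.8 kcal/mol and that of the ethyl member by -3.5 kcal/mol; that takes the difference from -1.1 kcal/mol to -0.8 kcal/mol: a change of 0.3 kcal/mol.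

In this class, where 178 pairs of 125 reactions are counted, this change of level shifts a reaction energy by 3.9 kcal/mol and the difference within a pair by 0.3 kcal/mol, median sizes; in eight pairs out of ten the difference changes by at most 0.5 kcal/mol; a lower member is named at M06-2X/def2-TZVP in 116 pairs; at ωB97M-V/def2-TZVP that member stays lower in 104, gives way in none, and the call is too close in 12; that count includes this pair.

In the case of one more pair from this class, the difference at M06-2X/def2-TZVP is kept as the estimate at ωB97M-V/def2-TZVP, with 0.5 kcal/mol either way covering eight cases out of ten; the ranking is kept in 104 of 116 ranked pairs; for a single reaction energy the median shift is 3.9 kcal/mol, two times the difference's 0.3 kcal/mol or more; agreement between the two settings is counted; the accuracy of either level is a separate matter.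

For this pair the rule is off by 0.3 kcal/mol, a miss within the 0.5 kcal/mol that covers eight pairs in ten; the ethyl member lies lower at M06-2X/def2-TZVP, while at ωB97M-V/def2-TZVP no lower member can be named.

How often such an estimate holds was counted on some computed cases of the class; for further cases it may hold less often.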